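`C=[CH:3][C:4](=O)[NH:9]C`

Which ring of atoms carries the change? At the saddle point the reacting atoms C3, C4, N9 and H9 form a ring of four atoms, in the reaction `C=[CH:3][C:4](=O)[NH:9]C>>C[N:9]=[C:4]=O.C=[CH2:3]`. Sorted by what happens to the bonds, this step stands with steps that start from one molecule, from two public data sets, recomputed at one level, in which likewise a carbon-hydrogen bond forms, a carbon-carbon bond breaks, a hydrogen-nitrogen bond breaks and a carbon-nitrogen single bond becomes a double bond. In the steps of one class the same bonds change and the same ones share an atom; the members have at most 9 non-hydrogen atoms.

What is the starting molecule? It is `C=[CH:3][C:4](=O)[NH:9]C`, a secondary amide. Its carbonyl carbon C4 bears the oxygen, the nitrogen N9 and the vinyl group, which is attached through C3. C3 bears one hydrogen and is double-bonded to a methylene end. N9 bears a methyl group and H9, the one hydrogen on the nitrogen.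

Which bonds change? The new bond is C3-H9, and the hydrogen that C3 takes up is the one from the nitrogen. N9-H9 breaks. C4-C3 breaks in the same step, and this parts the vinyl group from the carbonyl carbon. N9-C4 rises to a double bond.

What comes out? The one molecule becomes two: methyl isocyanate, `C[N:9]=[C:4]=O`, and ethene, `C=[CH2:3]`. In methyl isocyanate C4 bears two double bonds, one to N9 and one to the oxygen, and the methyl group is the single-bonded partner of N9. In ethene C3 now bears two hydrogens, and H9 is one of them.

One level throughout, B3LYP-D3(BJ)/def2-SVP, geometries and harmonic frequencies included; 298.15 K, an ideal gas at 1 atm; in this class one molecule passes through the saddle point; each barrier is taken from the minimum at the reactant end of the path. To the electronic barrier are added the changes in zero-point energy and thermal enthalpy and the entropy term, which is minus the temperature times the change in entropy. For this step the calculation gives 76.5 kcal/mol in electronic energy and 71.3 kcal/mol in free energy: its correction is -5.2 kcal/mol. The entropy term alone comes to -0.1 kcal/mol: a single molecule keeps its translation and nearly all its rotation on the way to the saddle point. -5.2 kcal/mol is the median correction over 163 of the class's steps, and -7.4 kcal/mol to -3.5 kcal/mol holds four in five of them; the step told here lies inside that range. With only the electronic barrier of a further step in hand: take off 5.2 kcal/mol, keep 2.2 kcal/mol as margin; at least four of five counted steps lay inside. For this step the median correction gives 71.3 kcal/mol, the computed barrier 71.3 kcal/mol: a gap of 0.0 kcal/mol, inside the margin.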